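`[CH2:8]=[S+:7][O-:2].C[C:4](C)=[CH:6]C=O`

Notes to self, sulfine step. On the dipole side, C8 is a bare methylene end, doubly bonded to S7, and S7 carries O2; the drawing puts a positive charge on S7 and a negative charge on O2. On the alkene, C4 bears two methyl groups and C6 bears one hydrogen and the formyl group, so the two ends of the C6-C4 double bond carry different groups. The whole thing as drawn: `[CH2:8]=[S+:7][O-:2].C[C:4](C)=[CH:6]C=O>>C[C:4]1(C)[O:2][S:7][CH2:8][C@@H:6]1C=O`.

The step drawn here, read from left to right, is a 1,3-dipolar cycloaddition of a sulfine (a thiocarbonyl oxide) to an alkene.

Reading across the arrow: C8-C6 forms and O2-C4 forms, while C8-S7 drops to a single bond and C6-C4 drops to a single bond. The product is a five-membered ring of C4, O2, S7, C8 and C6, with the two methyl groups still on C4 and the formyl group still on C6.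

The saddle point and the minima on both sides were optimised at B3LYP-D3(BJ)/def2-SVP, in gas phase. At the saddle point the reacting atoms form a ring of five atoms; the shape is exo, with formyl as the reference group, and s-cis. Every other level here is a single point on those geometries.

Open questions: how high is the saddle point above the separated molecules at each level? What does the reaction energy come to at each? How far apart are the barriers?

What follows is electronic energy at B3LYP-D3(BJ)/def2-SVP in the gas phase wherever nothing else is named, with each barrier counted from the separated molecules. Start with the geometry's own level, where the calculation gives a barrier of 6.4 kcal/mol in electronic energy above the separated molecules at B3LYP-D3(BJ)/def2-SVP in the gas phase. For the whole step there is a reaction energy in electronic energy between the separate, relaxed molecules of the two sides at B3LYP-D3(BJ)/def2-SVP in the gas phase that comes to -42.2 kcal/mol.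

Next, a change of basis set alone: B3LYP-D3(BJ)/6-31G(d). This single point has a barrier of 6.8 kcal/mol in electronic energy above the separated molecules at B3LYP-D3(BJ)/6-31G(d)//B3LYP-D3(BJ)/def2-SVP in the gas phase. The step as a whole comes with a reaction energy in electronic energy between the separate, relaxed molecules of the two sides at B3LYP-D3(BJ)/6-31G(d)//B3LYP-D3(BJ)/def2-SVP in the gas phase that comes to -41.0 kcal/mol. Going from B3LYP-D3(BJ)/def2-SVP to B3LYP-D3(BJ)/6-31G(d)//B3LYP-D3(BJ)/def2-SVP, in electronic energy in the gas phase, moves the barrier, counted from the separated molecules, by 0.4 kcal/mol, which counts as about the same.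

Last, with functional and basis set both changed, the calculation has a barrier of 9.5 kcal/mol in electronic energy above the separated molecules at M06-2X/6-311+G(d,p)//B3LYP-D3(BJ)/def2-SVP in the gas phase. For the whole step this single point has a reaction energy in electronic energy between the separate, relaxed molecules of the two sides at M06-2X/6-311+G(d,p)//B3LYP-D3(BJ)/def2-SVP in the gas phase that comes to -48.4 kcal/mol. Going from B3LYP-D3(BJ)/def2-SVP to M06-2X/6-311+G(d,p)//B3LYP-D3(BJ)/def2-SVP, in electronic energy in the gas phase, raises the barrier, counted from the separated molecules, by 3.0 kcal/mol. Outside that comparison, ωB97M-V/def2-TZVP, which benchmarks usually find more accurate, gives this step a barrier of 16.4 kcal/mol and a reaction energy of -35.5 kcal/mol on the same geometries.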